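`C[N+:7](C)([O-:5])[CH:9]1CC(C#N)(C#N)[CH2:4]1`

Three bonds have to be made or broken here, H4-O5, H4-C4 and C9-N7, in the reaction as drawn: `C[N+:7](C)([O-:5])[CH:9]1CC(C#N)(C#N)[CH2:4]1>>C[N:7](C)[OH:5].N#CC1(C#N)C[CH:9]=[CH:4]1`.

As drawn, from left to right, this step is a Cope elimination.

What is the starting molecule? It is an amine oxide on a four-membered carbon ring. N7 carries a formal positive charge and bears two methyl groups, O5 and C9. O5 carries the formal negative charge and has no other partner. Which hydrogen is at stake? You find H4 on C4, the ring carbon next to C9. C4 also bears a second hydrogen and is joined to the ring carbon that holds two cyano groups. C9 bears one hydrogen and is joined to the ring methylene. What happens at these atoms? H4-C4 breaks, H4-O5 forms and C9-N7 breaks. What comes out? You get two neutral molecules. One is dimethylhydroxylamine, where O5 now bears the former H4. The other is a cyclobutene: C4-C9 rises to a double bond, and C4 and C9 now bear one hydrogen each.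

One level throughout, B3LYP-D3(BJ)/def2-SVP, gas phase, geometries and harmonic frequencies included; in this class one molecule passes through the saddle point; each barrier is taken from the reactant at its lowest located minimum. Zero-point energy is what a molecule's vibrations keep at absolute zero; a barrier takes in its change from starting point to saddle point. On this step a correction of -4.2 kcal/mol links the electronic barrier, 22.7 kcal/mol, to the barrier with zero-point energy, 18.5 kcal/mol. Counted over 86 of the class's steps, the correction has a median of -4.3 kcal/mol; the middle four fifths reach from -4.8 kcal/mol to -3.6 kcal/mol; the step told here lies inside that range. With only the electronic barrier of a further step in hand: take off 4.3 kcal/mol, keep 0.7 kcal/mol as margin; at least four of five counted steps lay inside. Here: 18.4 kcal/mol with the median correction, 18.5 kcal/mol by the calculation: 0.1 kcal/mol apart, inside the margin.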